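In `[BH3-:9][NH3+:8].COC(OC)[CH:7]=[O:1]>>[BH2:9][NH2:8].COC(OC)[CH2:7][OH:1]`, the carbonyl carbon C7 has as its neighbour a carbon bearing two methoxy groups, and the hydrogens H8 and H9 stand on N8 and B9, two atoms joined to each other and drawn with a positive and a negative formal charge respectively.

The step drawn here, read from left to right, is a transfer of two hydrogens from an amine borane to a carbonyl group.

On the reactant side, `[BH3-:9][NH3+:8]` is the amine borane, with three hydrogens on each of its two heavy atoms, and `COC([CH:7]=[O:1])OC` is an aldehyde whose carbon C7 holds one hydrogen and whose oxygen O1 holds none. On the product side stand `[BH2:9][NH2:8]`, drawn with no formal charge on B9 or N8, and the alcohol `COC([CH2:7][OH:1])OC`. Two bonds are new on this side: H8-O1 forms at the oxygen and H9-C7 forms at the carbon. Two are gone: H8-N8 breaks at the nitrogen and B9-H9 breaks at the boron. C7-O1 drops to a single bond. In the alcohol, C7 holds two hydrogens and O1 holds one, while B9 and N8 hold two hydrogens each.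

The class is one in which two molecules become two others; geometries, harmonic frequencies and energies are all computed at B3LYP-D3(BJ)/def2-SVP in the gas phase; the two reaction energies told here are taken between the separate, relaxed molecules of the two sides, as the product side's energy less the reactant side's; 298.15 K, every species an ideal gas at 1 atm. This step's reaction energy is -28.4 kcal/mol in electronic energy and -25.7 kcal/mol in free energy: a correction of +2.7 kcal/mol. By itself the entropy term is +0.9 kcal/mol: no molecule is gained or lost, so little free motion is traded for vibration or back; zero-point energy and thermal enthalpy make up the other +1.8 kcal/mol of the correction. Over 2,071 computed steps of every class in which two molecules become two others (up to 23 non-hydrogen atoms), the corrections centre on a median of +1.9 kcal/mol, with four in five between +0.1 kcal/mol and +3.7 kcal/mol; a step of an unknown class can go by this: add 1.9 kcal/mol to its electronic reaction energy, give or take 1.8 kcal/mol. A step run backwards has the opposite correction, though, so that estimate holds only for steps like those counted. For the 296 steps counted in this class alone the correction has a median of +2.2 kcal/mol and spans +1.1 kcal/mol to +2.9 kcal/mol in four cases of five; this step's own correction lies inside that range. With the class known, add 2.2 kcal/mol to a further step's electronic reaction energy to get the one in free energy, with a margin of 1.1 kcal/mol (how far that range reaches from its median); it is the correction's spread that the margin measures: how accurate the reaction energy is at this level is another matter. This step by the coarser rule: -26.5 kcal/mol, against -25.7 kcal/mol from the calculation, a gap of 0.8 kcal/mol, inside that rule's margin of 1.8 kcal/mol. The class's rule yields -28.4 kcal/mol plus 2.2 kcal/mol, that is -26.2 kcal/mol, and leaves 0.5 kcal/mol to the computed -25.7 kcal/mol: inside the class's margin of 1.1 kcal/mol; on this step the class's rule is the closer of the two.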